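`c1ccc([C:1]#[N+:5][S-:6])cc1.CO[C:4]#[C:7]C`

Note to self: read the drawing first. A phenyl group sits on C1, C1 is joined to N5, and N5 is joined to S6; N5 carries the formal positive charge and S6 the negative one. On the other partner a methoxy group sits on C4 and a methyl group on C7, with a triple bond between those two carbons. The step as drawn: `c1ccc([C:1]#[N+:5][S-:6])cc1.CO[C:4]#[C:7]C>>CO[c:4]1[c:1](-c2ccccc2)[n:5][s:6][c:7]1C`. Two bonds form, C1-C4 and S6-C7. The product is a five-membered ring of three carbons, one nitrogen and one sulfur, and it keeps the phenyl, methoxy and methyl groups as substituents. The step drawn here, read from left to right, is a 1,3-dipolar cycloaddition of a nitrile sulfide to an alkyne.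

The forecaster reasoned that the methoxy group would polarize the alkyne and leave C7 the more nucleophilic carbon. The forecaster judged the pairing of C1 with C4 and S6 with C7 to be a poor electronic match, which should raise the barrier somewhat. It reasoned that the small methoxy group and the activated alkyne should keep the barrier in check. The forecaster argued that the loss of an unstable dipole, two strong new sigma bonds and a new aromatic ring should all push the reaction energy the same way. It expected a step more strongly downhill than ordinary cycloadditions that give nonaromatic rings.

One saddle point can be quoted as several barriers, all correct, so the convention comes first. Here the level is ωB97M-V/def2-TZVP//B3LYP-D3(BJ)/def2-SVP in the gas phase, energies are told in electronic energy and a barrier is measured from the separated molecules, save where something else is named. The baseline is a barrier that comes to 14.0 kcal/mol in electronic energy above the separated molecules at ωB97M-V/def2-TZVP//B3LYP-D3(BJ)/def2-SVP in the gas phase. The blind forecast of 14.0 kcal/mol for the barrier in electronic energy above the separated molecules at ωB97M-V/def2-TZVP//B3LYP-D3(BJ)/def2-SVP in the gas phase turned out exactly right, which counts as a hit.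

Now go through the kinds of energy, one at a time. Zero-point energy comes next, with a barrier that comes to 14.6 kcal/mol in electronic energy with zero-point energy above the separated molecules at ωB97M-V/def2-TZVP//B3LYP-D3(BJ)/def2-SVP in the gas phase. The enthalpy of activation is the heat content of the transition state minus that of the starting molecules, with zero-point and thermal energy included. For this step the enthalpy entry is a barrier that comes to 14.3 kcal/mol in enthalpy above the separated molecules at ωB97M-V/def2-TZVP//B3LYP-D3(BJ)/def2-SVP in the gas phase. Free energy enters with a barrier that comes to 26.9 kcal/mol in free energy (harmonic, 1 atm) above the separated molecules at ωB97M-V/def2-TZVP//B3LYP-D3(BJ)/def2-SVP in the gas phase. The barrier, counted from the separated molecules, rises by 12.9 kcal/mol when free energy (harmonic, 1 atm) takes the place of electronic energy at B3LYP-D3(BJ)/def2-SVP in the gas phase. Treating the low modes after Grimme gives a barrier that comes to 27.6 kcal/mol in free energy (low modes after Grimme, 1 atm) above the separated molecules at ωB97M-V/def2-TZVP//B3LYP-D3(BJ)/def2-SVP in the gas phase. The standard state is the remaining item, and the harmonic treatment there has a barrier that comes to 25.0 kcal/mol in free energy (harmonic, 1 M) above the separated molecules at ωB97M-V/def2-TZVP//B3LYP-D3(BJ)/def2-SVP in the gas phase. Its counterpart with the Grimme low modes is a barrier that comes to 25.7 kcal/mol in free energy (low modes after Grimme, 1 M) above the separated molecules at ωB97M-V/def2-TZVP//B3LYP-D3(BJ)/def2-SVP in the gas phase.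

All of those count from the separated molecules. The other starting point is the complex of the two partners, the minimum at the reactant end of the path. From there the calculation has a barrier that comes to 20.1 kcal/mol in electronic energy above the complex of the two partners at ωB97M-V/def2-TZVP//B3LYP-D3(BJ)/def2-SVP in the gas phase. The free-energy counterpart is a barrier that comes to 22.7 kcal/mol in free energy (harmonic, 1 M) above the complex of the two partners at ωB97M-V/def2-TZVP//B3LYP-D3(BJ)/def2-SVP in the gas phase. Now the same comparison of the two zeros at the geometry level. Counted from the complex of the two partners the barrier in electronic energy at B3LYP-D3(BJ)/def2-SVP in the gas phase is 7.8 kcal/mol higher than counted from the separated molecules. Keep basis-set superposition in mind: with a double-zeta basis, partners that sit close use each other's basis functions, so the complex and the saddle point both come out a few kcal/mol too low relative to the separated molecules.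

That leaves the ring product, where the step ends. The path ends at a -84.5 kcal/mol reaction energy in electronic energy between the minima at the two ends of the path at ωB97M-V/def2-TZVP//B3LYP-D3(BJ)/def2-SVP in the gas phase. The geometry level has a -75.4 kcal/mol reaction energy in electronic energy between the minima at the two ends of the path at B3LYP-D3(BJ)/def2-SVP in the gas phase. The separate molecules give a -90.5 kcal/mol reaction energy in electronic energy between the separate, relaxed molecules of the two sides at ωB97M-V/def2-TZVP//B3LYP-D3(BJ)/def2-SVP in the gas phase. The blind forecast of -68.0 kcal/mol for the reaction energy in electronic energy between the separate, relaxed molecules of the two sides at ωB97M-V/def2-TZVP//B3LYP-D3(BJ)/def2-SVP in the gas phase turned out 22.5 kcal/mol too high.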